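`O=C1CC/[N+:7](=[CH:6]\C2CCC2)[N-:8]1.[CH2:2]=[O:1]`

The bonds to be made are C6-O1 and N8-C2, in this reaction as drawn: `O=C1CC/[N+:7](=[CH:6]\C2CCC2)[N-:8]1.[CH2:2]=[O:1]>>O=C1CC[N:7]2[C@H:6](C3CCC3)[O:1][CH2:2][N:8]12`. C6-N7 drops to a single bond, and O1-C2 drops to a single bond. As drawn, from left to right, this step is a 1,3-dipolar cycloaddition of an azomethine imine to a carbonyl group.

I read a scheme like this one by asking what joins to what. The left-hand partner, `O=C1CC/[N+:7](=[CH:6]\C2CCC2)[N-:8]1`, is a five-membered ring holding a carbonyl group, two methylene groups and two nitrogens side by side. A cyclobutyl ring hangs on the carbon outside that ring. N7 bears the formal positive charge and is double-bonded to C6, and C6 carries the cyclobutyl ring and one hydrogen. N8 bears the formal negative charge and is bonded to the carbonyl carbon of the ring. The other partner, `[CH2:2]=[O:1]`, is formaldehyde, with C2 as its carbon and O1 as its oxygen. Putting O1 on C6 and C2 on N8 closes a new ring through C6, O1, C2, N8 and N7. Two bonds form, and both end up in that new ring. In `O=C1CCN2[C@H](C3CCC3)OCN12` the old ring and the new ring share the nitrogen-nitrogen bond, and the carbon with the cyclobutyl ring has become a stereocentre with a hydrogen, an oxygen and a nitrogen on it. The carbonyl group of the old ring stays as drawn on both sides.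

Now to the path. For all that comes next, the level is B3LYP-D3(BJ)/def2-SVP in the gas phase, the energies are given in electronic energy and a barrier is counted from the complex of the two partners, unless something else is named. For the bonds, bond orders are Wiberg bond orders in the IAO basis and charges are IAO charges. The path has a single stage.

The atoms to watch along the path are C6 and O1, and N8 and C2. 3% of the way along the stretch of the path in which the bonds change, the electronic energy at B3LYP-D3(BJ)/def2-SVP in the gas phase lies 1.5 kcal/mol above the complex of the two partners; C6-O1 measures 2.51 Å (bond order 0.06), N8-C2 measures 2.32 Å (0.18).

Where does the transition state lie? The transition state comes at 49% of the stretch of the path in which the bonds change. How high is the barrier at that spot? The calculation finds a barrier of 6.8 kcal/mol at B3LYP-D3(BJ)/def2-SVP in the gas phase, in electronic energy, above the complex of the two partners. Beside it stands a barrier of 6.5 kcal/mol at ωB97M-V/def2-TZVP//B3LYP-D3(BJ)/def2-SVP in the gas phase, in electronic energy, above the complex of the two partners.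

What share of their change in bond order have the two forming bonds made at the transition state? At the transition state the two forming bonds stand, on average, at 39% of their change in bond order; under 40% counts as early and over 60% as late, so it is early; the per cent of the stretch measures something else, the place on the way.

Look at C6-O1 and N8-C2 once more, past the transition state. 77% of the way along the stretch of the path in which the bonds change, the electronic energy at B3LYP-D3(BJ)/def2-SVP in the gas phase lies 1.0 kcal/mol below the complex of the two partners; C6-O1 measures 1.77 Å (bond order 0.63), N8-C2 measures 1.59 Å (0.83). At 77% of that stretch the path is not yet at its end: the energy there lies 17.5 kcal/mol above the minimum at the product end of the path. The calculation gives a reaction energy of -18.5 kcal/mol at B3LYP-D3(BJ)/def2-SVP in the gas phase, in electronic energy, between the minima at the two ends of the path.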